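`C[N:6]([N:2]=[C:5]=O)[CH:8]=O`

Both members are drawn with the same chain. N6 carries the formyl carbon C8 and is joined to N2, and N2 is the nitrogen of an isocyanate group whose carbon is C5. The methyl member is `C[N:6]([CH:8]=O)[N:2]=[C:5]=O`, the hydrogen member is `O=[C:5]=[N:2][NH:6][CH:8]=O`, and the only position that varies is the group on N6. The labelled reaction of the methyl member is `C[N:6]([N:2]=[C:5]=O)[CH:8]=O>>C[N:6]1[C:5](=O)[N:2]1[CH:8]=O`. In it N6-C5 forms and C8-N2 forms, while N6-C8 breaks. The product holds a ring of three atoms, made of two nitrogens and a carbonyl carbon, with the formyl group moved to the other nitrogen. The varied group stands directly on an atom that takes on one bond and gives up another.

From the structures alone, the forecaster reasoned that an alkyl group would make the lone pair on N6 more available for the attack on C5. It reasoned also that positive charge building on N6 should be better carried with methyl in place. The forecaster mistakenly thought that methyl would weaken the amide-type conjugation with the formyl group, conjugation that an N-methyl donor normally keeps or slightly strengthens, and that this supposed weakening would loosen the bond to C8. Against this, the forecaster argued that the compact arrangement would leave less room for a methyl group, and that this should take back part of the electronic advantage. On balance it expected the methyl member to have the lower barrier.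

For what follows, energies are given in electronic energy at ωB97M-V/def2-TZVP//B3LYP-D3(BJ)/def2-SVP in the gas phase, unless something else is named, and a barrier is counted from the minimum at the reactant end of the path. On the direction of the effect, the blind forecast that the methyl member would have the lower barrier holds: the barrier in electronic energy above the minimum at the reactant end of the path at ωB97M-V/def2-TZVP//B3LYP-D3(BJ)/def2-SVP in the gas phase for the hydrogen member, 58.8 kcal/mol, is higher than that for the methyl member, 56.4 kcal/mol. The blind forecast of 2.5 kcal/mol for the gap by which the methyl member would lie below the other, both barriers taken in electronic energy above the minimum at the reactant end of the path at ωB97M-V/def2-TZVP//B3LYP-D3(BJ)/def2-SVP in the gas phase, came out 0.1 kcal/mol too large, which counts as a hit. Going from one member to the other, the barrier in electronic energy above the minimum at the reactant end of the path at ωB97M-V/def2-TZVP//B3LYP-D3(BJ)/def2-SVP in the gas phase of the methyl member lies 2.4 kcal/mol below that of the hydrogen member.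

The reacting atoms form a ring of four atoms at the transition state of each member. For the words on progress that follow, by bond order is meant the Wiberg bond order in the IAO basis, at B3LYP-D3(BJ)/def2-SVP. The varied group stands on N6. The bond to ask about at the outset is N6-C5. In the optimised structure, N6-C5 is further along than C8-N2 at the transition state of the methyl member, and at the transition state of the methyl member, N6-C5 is further along than N6-C8. For the two bonds of the migrating carbon, at the transition state of the methyl member, C8-N2 and N6-C8 are about equally far along. In distances, C8-N2 at the transition state of the methyl member, 1.67 Å, is longer than N6-C5, 1.46 Å. Turning to the other member, at the transition state of the hydrogen member, C8-N2 is less advanced than N6-C5, and N6-C5 is further along than N6-C8 at the transition state of the hydrogen member. Its lengths come next: C8-N2 at the transition state of the hydrogen member, 1.70 Å, is longer than N6-C5, 1.47 Å, and C8-N2 at the transition state of the hydrogen member, 1.70 Å, and N6-C8, 1.72 Å, are about the same. Set side by side, the two members are about the same in the N6-C5 distance, the C8-N2 distance, the N6-C8 distance, the share of its change in bond order that N6-C5 has made, the share of its change in bond order that C8-N2 has made and the share of its change in bond order that N6-C8 has made, all at the transition state. As to the place on the path, the transition state is late in both members. At the end of the step, the reaction energy in electronic energy between the minima at the two ends of the path at ωB97M-V/def2-TZVP//B3LYP-D3(BJ)/def2-SVP in the gas phase for the hydrogen member, 26.5 kcal/mol, is lower than that for the methyl member, 28.2 kcal/mol.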